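`Fc1ccccc1[C:3]1=[CH:7][C@@H:6]2O[C@H:8]1[CH:4]=[CH:9]2`

Look at the reactant before anything else, and find the groups. The fluorophenyl group sits on C3, and C3 carries a double bond to C7. Right beside C3 stands C8, a bridgehead carbon bonded to the ring oxygen; C6, bonded to C7, is the other bridgehead and holds the same oxygen. A second double bond joins C4 and C9, with C4 on C8 and C9 on C6. Now you have what you need to read the step as drawn: `Fc1ccccc1[C:3]1=[CH:7][C@@H:6]2O[C@H:8]1[CH:4]=[CH:9]2>>Fc1ccccc1-[c:3]1[cH:7][cH:6]o[cH:8]1.[CH:9]#[CH:4]`.

What must change to get from left to right? Two bonds break, C6-C9 and C8-C4. That sets the C4-C9 unit free, and C4-C9 rises to a triple bond. Now look at what stays behind. The ring of C3, C7, C6, C8 and the oxygen has five atoms, and the fluorophenyl group is still on C3. In that ring, C7-C3 drops to a single bond, while C6-C7 and C3-C8 each rise to a double bond. The step drawn here, read from left to right, is a retro-Diels-Alder loss of an alkyne from a 7-oxanorbornadiene to a furan.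

The saddle point and the minima on both sides were optimised at B3LYP-D3(BJ)/def2-SVP. Every other level you meet today is a single point on those geometries. Two questions are open. How high is the barrier for this step, and what does each level give for it?

Unless something else is named, an energy here is an electronic energy at B3LYP-D3(BJ)/def2-SVP in the gas phase, and a barrier is counted from the reactant at its lowest located minimum. Start at the geometry's own level, where the calculation finds a barrier in electronic energy above the reactant at its lowest located minimum at B3LYP-D3(BJ)/def2-SVP in the gas phase that comes to 36.6 kcal/mol. And the two sides of the reaction? Between them lies a 14.9 kcal/mol reaction energy in electronic energy between the separate, relaxed molecules of the two sides at B3LYP-D3(BJ)/def2-SVP in the gas phase.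

Now hold the structures still and change the level. What comes out at PBE0-D3(BJ)/def2-TZVP? For the saddle point you get a barrier in electronic energy above the reactant at its lowest located minimum at PBE0-D3(BJ)/def2-TZVP//B3LYP-D3(BJ)/def2-SVP in the gas phase that comes to 41.5 kcal/mol. Set against the starting level, going from B3LYP-D3(BJ)/def2-SVP to PBE0-D3(BJ)/def2-TZVP//B3LYP-D3(BJ)/def2-SVP, in electronic energy in the gas phase, raises the barrier, counted from the reactant at its lowest located minimum, by 4.9 kcal/mol. The two sides of the reaction now stand apart by a 21.1 kcal/mol reaction energy in electronic energy between the separate, relaxed molecules of the two sides at PBE0-D3(BJ)/def2-TZVP//B3LYP-D3(BJ)/def2-SVP in the gas phase.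

Take the last single point on those geometries. Here the same saddle point carries a barrier in electronic energy above the reactant at its lowest located minimum at ωB97X-D/6-311+G(d,p)//B3LYP-D3(BJ)/def2-SVP in the gas phase that comes to 42.6 kcal/mol. For the two sides, you find a 16.3 kcal/mol reaction energy in electronic energy between the separate, relaxed molecules of the two sides at ωB97X-D/6-311+G(d,p)//B3LYP-D3(BJ)/def2-SVP in the gas phase. What is the shift this time? Once again measured from the starting level, going from B3LYP-D3(BJ)/def2-SVP to ωB97X-D/6-311+G(d,p)//B3LYP-D3(BJ)/def2-SVP, in electronic energy in the gas phase, raises the barrier, counted from the reactant at its lowest located minimum, by 5.9 kcal/mol.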